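`CC(C)[N:4]=[N+:8]=[N-:1].FC(F)C[C:7]#[CH:6]>>CC(C)[n:4]1[n:8][n:1][c:7](CC(F)F)[cH:6]1`

`CC(C)(C)[N:4]=[N+:8]=[N-:1].FC(F)C[C:7]#[CH:6]>>CC(C)(C)[n:4]1[n:8][n:1][c:7](CC(F)F)[cH:6]1`

One class holds both reactions shown: taken from left to right as drawn, either one is a 1,3-dipolar cycloaddition of an azide to an alkyne.

Both the isopropyl member and the tert-butyl member take the same alkyne, `[CH:6]#[C:7]CC(F)F`, with a terminal C6 that carries a hydrogen and an internal C7 that carries the difluoroethyl group. The left-hand side of the isopropyl member pairs this alkyne with the azide `CC(C)[N:4]=[N+:8]=[N-:1]`, that of the tert-butyl member with the azide `CC(C)(C)[N:4]=[N+:8]=[N-:1]`; each azide is drawn as the chain N4, N8, N1, with a positive formal charge on N8 and a negative one on N1. The right-hand side is one molecule, `CC(C)[n:4]1[cH:6][c:7](CC(F)F)[n:1][n:8]1` for the isopropyl member and `CC(C)(C)[n:4]1[cH:6][c:7](CC(F)F)[n:1][n:8]1` for the tert-butyl member: a neutral five-membered ring of N4, N8, N1, C7 and C6. In both reactions the right-hand side has two bonds that the left-hand side lacks: N4-C6 and N1-C7. The triple bond C6-C7 is gone, and so are the double bonds N4-N8 and N8-N1; these three atom pairs remain linked as ring bonds. The one group that changes is the substituent on N4: an isopropyl group in the isopropyl member, a tert-butyl group in the tert-butyl member. On each side this group sits directly on N4, an atom whose bonds change. The carbon bonded to N4 carries two methyl groups and a hydrogen in the isopropyl member, three methyl groups in the tert-butyl member.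

Right-hand side less left-hand side, taken between the separate, relaxed molecules of the two sides: that is either member's reaction energy; the same structures, optimised at B3LYP-D3(BJ)/def2-SVP, are used for both kinds of energy, and the harmonic frequencies come from that level; which member has the lower, that is the more negative, reaction energy is said only for differences above 1.0 kcal/mol; only the kind of energy changes; level and medium stay B3LYP-D3(BJ)/def2-SVP and the gas phase; free energy is meant at 298.15 K, with each molecule as an ideal gas at 1 atm; both reactions join two molecules into one; the entropy lost with the free motion of two molecules enters only the free energy, with a plus sign. In electronic energy the isopropyl member shows a reaction energy of -77.2 kcal/mol, the tert-butyl member one of -76.4 kcal/mol; the two differ by 0.8 kcal/mol: too close to call. In free energy, -59.2 kcal/mol is computed as the reaction energy of the isopropyl member, -58.1 kcal/mol as that of the tert-butyl member: a difference of 1.1 kcal/mol, and the isopropyl member lies lower. The tert-butyl member's reaction energy less the isopropyl member's equals the energy of an exchange on paper, in which the tert-butyl member's reaction runs forwards and the isopropyl member's backwards. The isopropyl member's reaction energy shifts by +18.0 kcal/mol between electronic energy and free energy; the tert-butyl member's shifts by +18.3 kcal/mol; the difference reads +0.8 kcal/mol in electronic energy and +1.1 kcal/mol in free energy and so changes by 0.3 kcal/mol. For this class the count runs over 420 pairs, which draw on 327 reactions: the median shift of a reaction energy is 18.2 kcal/mol in size, the median change of a difference 0.4 kcal/mol; eight in ten differences change by 0.8 kcal/mol or less; a lower member can be named in electronic energy in 264 pairs: in free energy the same member is lower in 225, the other in none, and the call is too close in 39; this pair was itself counted. If the pair is a new one of this class, take the difference in free energy to be its value in electronic energy: within 0.8 kcal/mol of that value eight times out of ten; of the 264 ranked pairs the ranking survives in 225; for a single reaction energy the median shift is 18.2 kcal/mol, two times the difference's 0.4 kcal/mol or more; whether the harmonic treatment is right in itself, these counts do not say. The rule, applied to this pair, misses by 0.3 kcal/mol, within the 0.8 kcal/mol allowed; no ranking can be given in electronic energy; in free energy the isopropyl member is the lower.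

How often such an estimate holds was counted on some computed cases of the class; for further cases it may hold less often.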